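Bonds to track in `CC(C)(Cl)[CH:4]=[O+:1][BH3-:5]>>CC(C)(Cl)[CH2:4][O:1][BH2:5]`: H5-C4 has to form and B5-H5 has to break. One bond made, one bond lost, and H5 is the atom that changes partners.

The step drawn here, read from left to right, is a hydride shift from boron to carbon in the Lewis adduct of a borane and a carbonyl compound.

Left side, atom by atom. The reactant `[BH3-:5][O+:1]=[CH:4]C(C)(C)Cl` is one molecule, a borane held on the carbonyl oxygen of an aldehyde. O1 has two neighbours: C4 through a double bond and B5 through a single bond. Formal charges as drawn: plus on O1, minus on B5, so the molecule is neutral overall. B5 has four bonds, to O1, to H5 and to two other hydrogens. Hydrogens are all that boron carries besides O1. C4 has three neighbours: O1, one hydrogen of its own, and a carbon that bears no hydrogen. That neighbouring carbon carries one chlorine and two methyl groups. So the chlorine stands one atom away from C4, on the carbon next to it, and the two methyl groups stand there with it. None of the atoms in that group is on my list of bonds to track.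

Right side. The product `[BH2:5][O:1][CH2:4]C(C)(C)Cl` is also one neutral molecule, now with no formal charges at all. C4 has four neighbours: O1, its own hydrogen, the former H5, and the same chlorine-bearing carbon. That makes C4 a methylene group between O1 and the chlorine-bearing carbon. C4-O1 drops to a single bond. B5 is down to three bonds, to O1 and to the two hydrogens it kept. B5-O1 is drawn single on both sides, so the chain C4, O1, B5 stays connected from start to finish.

My account of the step: H5 leaves B5 and arrives on C4. B5 and C4 are both bonded to O1, so H5 moves between two atoms that share a neighbour, inside one molecule, and nothing joins or leaves. The double bond between C4 and O1 is gone on the right, and the two formal charges are gone with it. Now the path itself: how far have H5-C4 and B5-H5 come at the saddle point?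

Energies are electronic, at B3LYP-D3(BJ)/def2-SVP in the gas phase, counted from the minimum at the reactant end of the path; how far a bond has come means the share made of its change in Wiberg bond order between the path's two ends. 14.4 kcal/mol is the barrier, -39.3 kcal/mol the reaction energy. The saddle point in numbers: H5-C4 2.11 Å (bond order 0.06) and B5-H5 1.24 Å (bond order 0.88). On the mean the two forming and breaking bonds have come 6% of their way at the saddle point; the 238 steps of its class computed alike show a median of 9%, eight of ten between 5% and 13%: this step lies at the lower edge of that span, within a point of its end. Of these steps the half with a reaction energy of -37.7 kcal/mol or under has its saddle points at a median of 11%, the other half at 8%: 3 points apart, the more downhill half the further along, but step by step the tie is weak (a correlation of -0.25 between reaction energy and progress; short of -0.50): in this class the two halves do not part clearly; this step is of the more downhill half. Its class beside two others computed alike, in the order of their median reaction energies; each gives that median and the median of how far the bonds have come at the saddle points: this step's own class, 238 steps: -37.7 kcal/mol, 9%; 79 steps of the kind a gas-phase addition of the O-H bond of a single water or alcohol molecule across a carbonyl oxide: -31.0 kcal/mol, 27%; 213 steps of the kind a 1,5-shift of an acyl group between the two oxygens of an enol ester of a 1,3-dicarbonyl compound: +0.2 kcal/mol, 50%. On a next step of this step's class allow for 4 points to either side of the class's median: eight of ten or more of its steps lie within that.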